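The bonds to be made and broken are read from the reaction as drawn: `C/[CH:9]=[CH:4]/[CH:3]=[CH:2]\[C:1](c1ccoc1)=[C:7]=O>>C[C@H:9]1[CH:4]=[CH:3][CH:2]=[C:1](c2ccoc2)[C:7]1=O`. The step drawn here, read from left to right, is a six-electron ring closure of a dienylketene to a cyclohexa-2,4-dienone. One new bond forms, C7-C9, and no bond breaks. The reactant, `C/[CH:9]=[CH:4]/[CH:3]=[CH:2]\[C:1](=[C:7]=O)c1ccoc1`, is an open molecule in which the six carbons C7, C1, C2, C3, C4 and C9 make up an unbranched run, with carbon-carbon double bonds at C7-C1, C2-C3 and C4-C9 and single bonds at C1-C2 and C3-C4. The product, `C[C@H:9]1[CH:4]=[CH:3][CH:2]=[C:1](c2ccoc2)[C:7]1=O`, is a ketone in which these six carbons make up a six-membered ring, closed by C7-C9. C7-C1, C2-C3 and C4-C9 each drop to a single bond, and C1-C2 and C3-C4 each rise to a double bond. C7 is the ketene carbon of the reactant and the carbonyl carbon of the product. C9 carries a methyl group, and in the product it is a stereocentre, drawn with a single configuration. C1 bears a furyl group, which stands on a ring double bond in the product. In the reactant, C2-C3 is drawn cis and C4-C9 trans. The geometries, the harmonic frequencies and the energies all come from one level, B3LYP-D3(BJ)/def2-SVP in the gas phase; for both reaction energies the reactant side's energy is taken off the product side's: a difference between the reactant and the product, each at its lowest located minimum; throughout this class one molecule becomes another. The electronic reaction energy of this step, -29.8 kcal/mol, becomes -27.5 kcal/mol with zero-point energy: the correction amounts to +2.3 kcal/mol. Every vibration keeps some energy even at absolute zero, its zero-point energy; the number of molecules stays the same, so no free motion is traded for vibration: the correction comes from vibrations that have grown stiffer or softer. Across all classes, over 14,077 computed steps in which one molecule becomes another (none larger than 26 non-hydrogen atoms), 0.0 kcal/mol is the median correction, and from -0.9 kcal/mol to +1.8 kcal/mol lie four in five; a step of an unknown class can go by its electronic reaction energy alone, give or take 1.8 kcal/mol. Counting this class alone, 127 steps give a median correction of +1.8 kcal/mol, four in five between +1.6 kcal/mol and +2.3 kcal/mol; this step lies at the upper end of that range. The class's rule gives a further step's reaction energy with zero-point energy as its electronic reaction energy plus 1.8 kcal/mol, give or take 0.5 kcal/mol, as far as that range reaches from the median; neither margin says how accurate a reaction energy is at this level: each measures the spread of the correction. Here the rule by the count of molecules leaves -29.8 kcal/mol as it stands, and the calculation gives -27.5 kcal/mol: a gap of 2.3 kcal/mol, outside that rule's margin of 1.8 kcal/mol. Worked with the class's median, -29.8 kcal/mol plus 1.8 kcal/mol comes to -28.0 kcal/mol, 0.5 kcal/mol from the computed -27.5 kcal/mol, inside the class's margin of 0.5 kcal/mol; here the class's rule comes nearer.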